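`CC(C)C[N+:3]([BH3-:1])=[CH2:8]`

Bonds to make and break: H1-C8 and B1-H1, both in `CC(C)C[N+:3]([BH3-:1])=[CH2:8]>>CC(C)C[N:3]([BH2:1])[CH3:8]`. The step drawn here, read from left to right, is a hydride shift from boron to carbon in the Lewis adduct of a borane and an imine. The step starts from the Lewis adduct of the borane and the imine, and the B-N bond stays; the saddle point and the path are computed here for that adduct alone, in the gas phase.

Left side, for my own later reference: one molecule, `[BH3-:1][N+:3](=[CH2:8])CC(C)C`, neutral overall, with a formal plus charge on N3 and a formal minus charge on B1. B1 is a boron carrying three hydrogens, and H1 is one of those three. C8 is a methylene end, joined to N3 by a double bond. An isobutyl group sits on N3. Right side: again one molecule, `[BH2:1][N:3]([CH3:8])CC(C)C`, this time with no formal charges anywhere. H1-C8 is the new bond, and H1 is the third hydrogen on C8, which makes C8 a methyl carbon. B1-H1 is gone, and B1 is left with two hydrogens. C8-N3 drops to a single bond.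

Both reaction energies are taken between the reactant and the product, each at its lowest located minimum, the reactant side's energy being taken off the product side's; everything here is at B3LYP-D3(BJ)/def2-SVP in the gas phase, the geometries and harmonic frequencies too; the class is one in which one molecule becomes another. This step's reaction energy is -29.5 kcal/mol in electronic energy and -27.7 kcal/mol with zero-point energy: a correction of +1.8 kcal/mol. Every vibration keeps some energy even at absolute zero, its zero-point energy, and the correction is the change of that energy; as many molecules leave as entered, and what changes is how stiff the vibrations are. Over all 17,607 computed steps in which one molecule becomes another, whatever their class, none larger than 26 non-hydrogen atoms, the middle one of the corrections is 0.0 kcal/mol; four in five stay between -0.9 kcal/mol and +1.9 kcal/mol; without a class to go by, the rule by the count of molecules gives the estimate: the electronic reaction energy itself, with a margin of 1.9 kcal/mol. Within the class, over 108 counted steps, the correction has its median at +1.9 kcal/mol; +1.1 kcal/mol to +2.8 kcal/mol holds four of five; this step lies inside that range. With the class known, add 1.9 kcal/mol to a further step's electronic reaction energy to get the one with zero-point energy, with a margin of 0.9 kcal/mol (how far that range reaches from its median: at least four in five of the counted steps stay within that margin); the margins told here describe the correction's spread, not the reaction energy's accuracy. On this step the rule by the count of molecules adds nothing: -29.5 kcal/mol against -27.7 kcal/mol computed, 1.8 kcal/mol apart, inside the count's margin of 1.9 kcal/mol. By the class's median, -29.5 kcal/mol plus 1.9 kcal/mol, the estimate for this step is -27.6 kcal/mol: a gap of 0.1 kcal/mol to the computed -27.7 kcal/mol, inside the class's margin of 0.9 kcal/mol; the nearer estimate is the class's.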